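What could the forecaster see? It had the structures, the bonds that change, the level, the medium and the question. What it could not see was any number from the calculation. I start where it started, with the drawing.

`O=[S:7]1(=O)[CH2:3][CH:1]=[CH:6][C:5](c2ccc(C(F)(F)F)cc2)=[CH:10][CH2:8]1>>O=[S:7]=O.FC(F)(F)c1ccc(/[C:5](=[CH:6]/[CH:1]=[CH2:3])[CH:10]=[CH2:8])cc1`

The step drawn here, read from left to right, is a cheletropic loss of sulfur dioxide from a 2,7-dihydrothiepine 1,1-dioxide to a hexa-1,3,5-triene whose middle double bond is cis along the chain.

I read the reactant before anything else. It is a seven-membered ring. S7 carries two oxygens and is bonded to C3 and C8. The ring double bonds are C1-C6 and C5-C10. C5 also carries an aryl ring with a trifluoromethyl group at its para position. Now I read across the arrow. Two bonds break: C3-S7 and C8-S7. Each of C3-C1, C6-C5 and C10-C8 rises to a double bond. Each of C1-C6 and C5-C10 drops to a single bond. Sulfur leaves as sulfur dioxide, and the carbon chain remains as a triene with the aryl ring on C5.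

Next comes the forecaster's reasoning, one guess at a time. The forecaster thought that rings of this type lose sulfur dioxide on mild heating. It inferred its barrier from that ease. It reasoned that the aryl ring should lower the barrier slightly. For the lengths, the forecaster reasoned that the two bonds should stretch nearly equally because the ring should be near-symmetric. The forecaster argued that C8-S7 should stretch a shade more because the aryl-bearing double bond next to C8 should delocalise the developing electron density. For the look of the saddle point, the forecaster reasoned that the transition state should be early because the products should lie so much lower in energy.

Those are the commitments. Now I turn to the energies. The level is ωB97M-V/def2-TZVP//B3LYP-D3(BJ)/def2-SVP in the gas phase and the energies are given in electronic energy, unless something else is named; a barrier is counted from the minimum at the reactant end of the path.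

The climb comes out as a 38.2 kcal/mol barrier in electronic energy above the minimum at the reactant end of the path at ωB97M-V/def2-TZVP//B3LYP-D3(BJ)/def2-SVP in the gas phase. The blind forecast of 33.0 kcal/mol for the barrier in electronic energy above the minimum at the reactant end of the path at ωB97M-V/def2-TZVP//B3LYP-D3(BJ)/def2-SVP in the gas phase came out 5.2 kcal/mol too low. The calculation also gives a reaction energy in electronic energy between the minima at the two ends of the path at ωB97M-V/def2-TZVP//B3LYP-D3(BJ)/def2-SVP in the gas phase that comes to 16.6 kcal/mol. At this level and between these minima, the guess that the products would lie much lower in energy does not hold: the step is uphill.

I move on to the saddle point itself. The optimised structure has a single imaginary frequency of 259i cm-1. Along the path the bonds change in one stage. C3-S7 makes up 64% of the stretching of the two breaking bonds in the imaginary mode, and C8-S7 makes up 36% of the stretching of the two breaking bonds in the imaginary mode.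

Now the lengths, one bond at a time. I read C3-S7 measuring 1.85 Å at the reactant end of the path and C3-S7 measuring 2.29 Å at the transition state. The forecast of 2.35 Å for C3-S7 came out 0.06 Å too long, which counts as a hit.

The second carbon-sulfur bond gets the same treatment. Here I find C8-S7 measuring 1.85 Å at the reactant end of the path and C8-S7 measuring 2.49 Å at the transition state. The forecast of 2.38 Å for C8-S7 came out 0.11 Å too short, which counts as a hit.

Lengths are settled, so I ask how far the bonds have come. By bond order is meant the Wiberg bond order in the IAO basis, by charge the IAO charge, at B3LYP-D3(BJ)/def2-SVP. The saddle point carries a C3-S7 bond order of 0.31 at the transition state beside a C8-S7 bond order of 0.21. Along the carbon chain I read a C3-C1 bond order of 1.47, a C6-C5 bond order of 1.45 and a C10-C8 bond order of 1.59. Then come a C1-C6 bond order of 1.36 and a C5-C10 bond order of 1.27.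

What about the charges around sulfur? On sulfur itself I find 1.91 e on S7 at the reactant end of the path, then 1.47 e on S7 at the transition state. One neighbour shows -0.44 e on C3 at the reactant end of the path, then -0.34 e on C3 at the transition state. The other shows -0.44 e on C8 at the reactant end of the path, then -0.30 e on C8 at the transition state.

One question remains: where on the path does the saddle point stand? C3-S7 stands at 57% of its change in bond order, and C8-S7 stands at 72% of its change in bond order. The two breaking bonds have made 65% of their change in bond order on average. The calculation adds a synchronicity of 0.89 at the transition state. The blind forecast that the transition state would be early does not hold: the saddle point is late.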